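In `Cl[C:8]([CH:2]=[CH2:4])=[CH2:7].C[N:3]=[O:6]>>C[N:3]1[CH2:7][C:8](Cl)=[CH:2][CH2:4][O:6]1`, two bonds have to be made, C7-N3 and C4-O6, and none is broken. The step drawn here, read from left to right, is a hetero-Diels-Alder reaction of a diene with a heterodienophile. The diene `[CH2:4]=[CH:2][C:8](=[CH2:7])Cl` is chloroprene, a chain of four carbons in the order C7, C8, C2, C4, with double bonds at C7-C8 and C2-C4. Chlorine sits on the inner carbon C8, C2 carries one hydrogen, and the two ends, C7 and C4, are methylene groups. The heterodienophile `C[N:3]=[O:6]` is nitrosomethane, with a methyl group on N3 of the N3-O6 double bond and O6 terminal. C7-C8, C2-C4 and N3-O6 each drop to a single bond, and C8-C2 rises to a double bond. The product `C[N:3]1[CH2:7][C:8](Cl)=[CH:2][CH2:4][O:6]1` is a six-membered ring in which nitrogen and oxygen are neighbours: N3 now bears methyl, C7 and O6, and O6 is bonded to C4.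

The two barriers are taken from the separated molecules; one level serves throughout, B3LYP-D3(BJ)/def2-SVP, for geometries and harmonic frequencies too; free energies are for ideal gases at 1 atm each, 298.15 K; in this class two molecules meet at the saddle point. To the electronic barrier are added the changes in zero-point energy and thermal enthalpy and the entropy term, which is minus the temperature times the change in entropy. This step's barrier goes from 2.7 kcal/mol in electronic energy to 17.7 kcal/mol in free energy: by +15.0 kcal/mol. Two molecules become one unit at the saddle point, so free motion turns into vibration: the entropy term alone comes to +13.6 kcal/mol. Over 630 counted steps of the class: a median correction of +15.1 kcal/mol, +14.2 kcal/mol to +15.9 kcal/mol for four in five; this step's correction lies inside that range. Adding 15.1 kcal/mol to the electronic barrier of each of these steps gave the one in free energy to within 0.9 kcal/mol in at least four cases in five: the margin to keep. Here: 17.8 kcal/mol by the sum, 17.7 kcal/mol by the calculation: 0.1 kcal/mol apart, inside the margin. With the geometries unchanged, a better level, ωB97M-V/def2-TZVP, gives this step an electronic barrier of 12.4 kcal/mol.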